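`N#C[C:4]1=[C:8](c2ccc(F)cc2)[O:1][C:6](=[O:5])[C:9]1=[O:2]`

On the starting ring, a cyano group sits on C4 and a para-fluorophenyl group on C8, and these two carbons share the ring's one carbon-carbon double bond: `N#C[C:4]1=[C:8](c2ccc(F)cc2)[O:1][C:6](=[O:5])[C:9]1=[O:2]>>N#C[C:4]([C:8](c1ccc(F)cc1)=[O:1])=[C:9]=[O:2].[C-:6]#[O+:5]`.

The step drawn here, read from left to right, is a loss of carbon monoxide from a furan-2,3-dione to an alpha-oxoketene.

The ring has five atoms: C4, C8, O1, C6 and C9. O1 is the ring oxygen, bonded to C8 on one side and to C6 on the other. C6 is a carbonyl carbon bearing O5, and C9 next to it is a carbonyl carbon bearing O2, which puts two carbonyl groups side by side in the ring. C9 is also bonded to C4, the carbon with the cyano group.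

Two bonds break, both at C6: O1-C6 and C6-C9. C6 leaves with O5 as carbon monoxide, drawn with a triple bond between the two atoms, a formal negative charge on C6 and a formal positive charge on O5. The other product is an open chain. O1-C8 rises to a double bond, giving a ketone carbonyl at the carbon that bears the fluorophenyl group. C4-C8 drops to a single bond. C9-C4 rises to a double bond, and C9 ends up with two double bonds, one to C4 and one to O2: this is the ketene unit. In that product, C4 is bonded to the cyano carbon, to C8 and to C9.

The level is B3LYP-D3(BJ)/def2-SVP throughout, and the kind of energy is electronic; each barrier stands above the reactant at its lowest located minimum; every structure stays as optimised in the gas phase; a solvent model changes the energy alone.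

This step's barrier stands at 32.8 kcal/mol in the gas phase and at 34.3 kcal/mol in a conductor-like polarizable continuum model of toluene, and the shift is +1.5 kcal/mol.

Looking at all 368 counted steps of this class, this change of medium moves the barrier by +1.7 kcal/mol in the median; +0.9 kcal/mol to +2.0 kcal/mol covers eight of ten steps; this step, itself counted, lies within that span.

When a further step of the class is taken up, to get the barrier in the conductor-like model of toluene, add 1.7 kcal/mol to the one in the gas phase, the margin being 0.8 kcal/mol (so far does the span reach from its median); the margin is as wide as the shift scatters in the class and says nothing of a model's accuracy.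

Carried out on this step, the rule gives 32.8 kcal/mol plus 1.7 kcal/mol, that is 34.5 kcal/mol, while the conductor-like model of toluene gives 34.3 kcal/mol; the gap, 0.2 kcal/mol, lies inside the margin; had nothing been added, 1.5 kcal/mol would lie between the two.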